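`CO[C:2](C)=[C:5]=O.COC(OC)[CH:1]=[O:6]>>COC(OC)[C@@H:1]1[C@@:2](C)(OC)[C:5](=O)[O:6]1`

`CO[C:2](C)=[C:5]=O.FC(F)[CH:1]=[O:6]>>CO[C@@:2]1(C)[C:5](=O)[O:6][C@@H:1]1C(F)F`

Read from left to right, both reactions drawn here are of one class: each is a [2+2] cycloaddition of a ketene with a carbonyl compound to a beta-lactone.

Same ketene partner in both reactions: C5 is the central ketene carbon, double-bonded to C2 and to its own oxygen, and C2 carries a methoxy group and a methyl group. The other partner is an aldehyde in both, with C1 as the carbonyl carbon and O6 as the carbonyl oxygen, and C1 carries one hydrogen. The bond changes are also shared. C2-C1 forms, a new carbon-carbon bond between the ketene's substituted end and the aldehyde carbon. C5-O6 forms, joining the central ketene carbon to the aldehyde oxygen. C2-C5 drops to a single bond, and C1-O6 drops to a single bond. The oxygen on C5 stays on as a carbonyl oxygen. The one change between the reactions is the remaining substituent on C1: in the dimethoxymethyl member it is a carbon bearing two methoxy groups and a hydrogen, and in the difluoromethyl member a carbon bearing two fluorines and a hydrogen. That group sits directly on C1, an atom that takes one of the new bonds. Each product is a beta-lactone, a four-membered ring. The ring runs C1, C2, C5, O6, with the changed group still on C1 and methoxy and methyl on C2.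

The level and the medium stay the same throughout: B3LYP-D3(BJ)/def2-SVP, in the gas phase; both members' barriers are counted from the separated molecules; which barrier is the lower is said only for gaps over 1.0 kcal/mol; each structure is optimised at B3LYP-D3(BJ)/def2-SVP, and the harmonic frequencies are computed on it at the same level; the free energies are for 298.15 K, each molecule taken as an ideal gas at 1 atm; the free energy, unlike the electronic energy, counts that two separate molecules give up free motion to reach one saddle point.

In electronic energy, the dimethoxymethyl member has a barrier of 10.2 kcal/mol and the difluoromethyl member one of 8.7 kcal/mol; between the two lies a gap of 1.5 kcal/mol, the difluoromethyl member being the lower.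

The dimethoxymethyl member comes to a barrier of 25.5 kcal/mol in free energy, the difluoromethyl member to one of 24.1 kcal/mol: the difluoromethyl member has the lower one, by 1.4 kcal/mol.

The dimethoxymethyl member's barrier moves by +15.3 kcal/mol from electronic energy to free energy, the difluoromethyl member's by +15.4 kcal/mol: the gap (the difluoromethyl member's barrier less the dimethoxymethyl member's) goes from -1.5 kcal/mol to -1.4 kcal/mol and so moves by 0.1 kcal/mol.

Across 461 counted pairs of 357 reactions in this class, by size, the median move is 14.1 kcal/mol for a barrier and 0.3 kcal/mol for a gap, and eight gaps of ten move by 0.8 kcal/mol or less; of the 338 pairs whose gap is called in electronic energy, the order is kept in free energy by 325, turned round by none and too close to call for 13; this pair is one of those counted.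

Should a further pair of this class come up, what the gap is in electronic energy serves as the estimate in free energy, and 0.8 kcal/mol is what eight of ten keep within; against a gap's 0.3 kcal/mol, a barrier's own median move is 14.1 kcal/mol: twice as much or more; these numbers are on the change of the kind of energy alone, not on how true the harmonic treatment is.

With 0.1 kcal/mol, the move of this pair's gap lies within the 0.8 kcal/mol that eight of ten keep; the pair's order holds: the difluoromethyl member has the lower barrier in electronic energy and in free energy.

How often such an estimate holds was counted on some computed cases of the class; for further cases it may hold less often.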